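`CCOC(=O)[C:4]1=[C:8](C)[CH2:6][S@@:9](=O)[O:7][CH2:3]1`

The ester group sits on C4 and a methyl group sits on C8, the two ends of the ring double bond. C3 and C6 are methylene carbons next to those ends. C3 is bonded to O7 and C6 to S9, and S9 also carries a further oxygen. The six-membered ring runs through C4, C8, C6, S9, O7 and C3.

What is drawn? The reaction is `CCOC(=O)[C:4]1=[C:8](C)[CH2:6][S@@:9](=O)[O:7][CH2:3]1>>CCOC(=O)[C:4]([C:8](C)=[CH2:6])=[CH2:3].O=[S:9]=[O:7]`.

The step drawn here, read from left to right, is a retro-hetero-Diels-Alder loss of sulfur dioxide from a sultine to a diene.

Which bonds change? C6-S9 and C3-O7 break. C4-C8 drops to a single bond, and C6-C8 and C4-C3 each rise to a double bond. O7-S9 rises to a double bond as well. The reacting atoms form a ring of six atoms at the exo transition state.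

What could one foresee from the drawing alone? The forecaster reasoned that the two breaking bonds were long and polar. It expected the ring to give up its sulfur dioxide under mild heating. The forecaster assumed that the ester and methyl groups would stabilize the developing diene and lower the climb slightly. For the overall energy, it reasoned that the fragmentation would gain two pi bonds and a strong sulfur-oxygen double bond. It reasoned that two sigma bonds would be lost against them. The forecaster concluded that the products should lie above the reactant in electronic energy.

How high is the saddle point? What follows is electronic energy at ωB97M-V/def2-TZVP on geometries from B3LYP-D3(BJ)/def2-SVP in the gas phase, with each barrier counted from the reactant at its lowest located minimum, wherever nothing else is named. The calculation gives a barrier of 25.5 kcal/mol in electronic energy above the reactant at its lowest located minimum at ωB97M-V/def2-TZVP//B3LYP-D3(BJ)/def2-SVP in the gas phase. The blind forecast of 23.0 kcal/mol for the barrier in electronic energy above the reactant at its lowest located minimum at ωB97M-V/def2-TZVP//B3LYP-D3(BJ)/def2-SVP in the gas phase came out 2.5 kcal/mol too low.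

What happens to that figure under other kinds of energy? Zero-point energy is the vibrational energy that a molecule keeps even in its lowest quantum state. Adding it yields a barrier of 23.7 kcal/mol in electronic energy with zero-point energy above the reactant at its lowest located minimum at ωB97M-V/def2-TZVP//B3LYP-D3(BJ)/def2-SVP in the gas phase. Enthalpy brings a barrier of 23.8 kcal/mol in enthalpy above the reactant at its lowest located minimum at ωB97M-V/def2-TZVP//B3LYP-D3(BJ)/def2-SVP in the gas phase. Free energy comes to a barrier of 23.7 kcal/mol in free energy (harmonic, 1 atm) above the reactant at its lowest located minimum at ωB97M-V/def2-TZVP//B3LYP-D3(BJ)/def2-SVP in the gas phase. Treating the low modes separately brings a barrier of 23.6 kcal/mol in free energy (low modes after Grimme, 1 atm) above the reactant at its lowest located minimum at ωB97M-V/def2-TZVP//B3LYP-D3(BJ)/def2-SVP in the gas phase.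

Does the method matter? One set of structures, the saddle point and the minima on both sides as optimised at B3LYP-D3(BJ)/def2-SVP, gives a barrier in electronic energy above the reactant at its lowest located minimum in the gas phase of 20.8 kcal/mol at B3LYP-D3(BJ)/def2-SVP, 20.4 kcal/mol at B3LYP/6-31G(d), 30.1 kcal/mol at M06-2X/6-31G(d), 24.9 kcal/mol at ωB97X-D/def2-TZVP and 25.5 kcal/mol at ωB97M-V/def2-TZVP.

What does a surrounding continuum do? At B3LYP-D3(BJ)/def2-SVP, in electronic energy, the SMD (solvation model based on density) continuum model of acetonitrile in place of the gas phase moves the barrier, counted from the reactant at its lowest located minimum, by 1.0 kcal/mol: the two values count as about the same.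

Where does the step lead?

The path ends at a 4.9 kcal/mol reaction energy in electronic energy between the minima at the two ends of the path at ωB97M-V/def2-TZVP//B3LYP-D3(BJ)/def2-SVP in the gas phase.

The separated products show a 12.1 kcal/mol reaction energy in electronic energy between the separate, relaxed molecules of the two sides at ωB97M-V/def2-TZVP//B3LYP-D3(BJ)/def2-SVP in the gas phase.

The blind forecast of 6.0 kcal/mol for the reaction energy in electronic energy between the separate, relaxed molecules of the two sides at ωB97M-V/def2-TZVP//B3LYP-D3(BJ)/def2-SVP in the gas phase came out 6.1 kcal/mol too low.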